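In `C[C:4](=O)[OH:1].C/[CH:7]=[CH:6]\N>>C[C:4](=O)[C@H:6](N)[C@H:7](C)[OH:1]`, acetic acid carries a methyl group, a carbonyl oxygen and the hydroxyl oxygen O1 on its carboxyl carbon C4, and the enamine partner carries an amino group on the alkene carbon C6 and a methyl group on the alkene carbon C7, each of these two carbons also bearing one hydrogen, with the amino and methyl groups drawn cis across the double bond. In this step, as in every member of its class, a carbon-carbon bond forms, a carbon-oxygen bond forms, a carbon-oxygen bond breaks and a carbon-carbon double bond becomes a single bond; the members are steps that start from two molecules, all from a public data set and recomputed here. Of a structure only the changing bonds, and which of them have an atom in common, decide on membership; 10 non-hydrogen atoms is the largest member's size. Neither molecule contains a ring as drawn. C4-O1 breaks, which detaches the hydroxyl group from the acid carbon. C4-C6 forms, placing the acetyl unit on the amino-bearing carbon, and O1-C7 forms, placing the hydroxyl group on the methyl-bearing carbon. C6-C7 drops to a single bond. At the saddle point the reacting atoms C4, O1, C7 and C6 form a ring of four atoms. The product is an open-chain amino hydroxy ketone with two new stereocentres, each drawn with a defined configuration: C6 now bears the acetyl group, the amino group and a hydrogen, and C7 bears the hydroxyl group, the methyl group and a hydrogen. Geometries from B3LYP-D3(BJ)/def2-SVP; on them electronic energies in the gas phase, barriers from the separated molecules. 52.9 kcal/mol at B3LYP-D3(BJ)/def2-SVP, 55.5 kcal/mol at ωB97M-V/def2-TZVP: this step's barrier moves by +2.6 kcal/mol between the two. The class's own record, 179 steps computed alike: a median move of +5.3 kcal/mol, eight of ten from +2.7 kcal/mol to +9.2 kcal/mol: this step lies under the lower end of that span. For a next step computed alike expect the barrier at ωB97M-V/def2-TZVP within 3.9 kcal/mol of its barrier at B3LYP-D3(BJ)/def2-SVP plus the class's median: in the class itself that held for eight of ten or more of the steps. Left as it stands, this step's 52.9 kcal/mol at B3LYP-D3(BJ)/def2-SVP lies 2.6 kcal/mol from its barrier at ωB97M-V/def2-TZVP; the sum with the median, 58.2 kcal/mol, is 2.7 kcal/mol off, within the allowance; on this step the median added makes the miss larger, not smaller; the allowance is the longer of the span's two sides from the median, so a step beyond the end nearer the median can still lie within the allowance. This step belongs to the 179 steps counted.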